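`C[C@@H:3]1[C:8](=O)[CH:5]=[C:1]1c1cccnc1>>C/[CH:3]=[C:1](\c1cccnc1)[CH:5]=[C:8]=O`

`C[Si](C)(C)O[C:1]1=[CH:5][C:8](=O)[C@H:3]1C>>C[Si](C)(C)O/[C:1](=[CH:3]\C)[CH:5]=[C:8]=O`

Taken from left to right as drawn, the one reaction is an electrocyclic ring opening of a cyclobutenone to a vinylketene and so is the other.

One group is swapped between the two structures, and it is the group on C1: the 3-pyridyl member has a pyridine ring there, joined through a ring carbon, and the trimethylsiloxy member has an oxygen there that carries a trimethylsilyl group. On the left-hand side of each reaction stands a four-membered ring made of C1, C5, C8 and C3, with a ketone carbonyl at C8, a ring double bond between C1 and C5, and a methyl group on C3. On the right-hand side that four-membered ring is gone, and an open chain runs from C3 through C1 and C5 to C8, ending in a ketene. The bond changes are the same for both members. C8-C3 breaks. C1-C3 rises to a double bond, C8-C5 rises to a double bond, and C5-C1 drops to a single bond. No bond forms between atoms that were apart on the left-hand side. The changed group sits on C1 on both sides, so it stands directly on an atom whose bonds change. The group is next to C3 and C5. C8 has no bond to C1 on either side.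

Lower means further towards the negative; at 1.0 kcal/mol or less apart, two reaction energies are too close to call; the four numbers rest on the structures optimised at B3LYP-D3(BJ)/def2-SVP, on which the harmonic frequencies are computed at the same level; the four reaction energies are computed at B3LYP-D3(BJ)/def2-SVP for the gas phase; a reaction energy is, for both members, the difference between the reactant and the product, each at its lowest located minimum, left-hand side subtracted from right-hand side; free energy is meant at 298.15 K, with each molecule as an ideal gas at 1 atm. The 3-pyridyl member has a reaction energy of 0.2 kcal/mol in electronic energy, the trimethylsiloxy member one of 1.3 kcal/mol; the 3-pyridyl member's reaction energy is the lower of the two, by 1.1 kcal/mol. In free energy the 3-pyridyl member shows a reaction energy of -1.6 kcal/mol, the trimethylsiloxy member one of -0.1 kcal/mol, so that the 3-pyridyl member lies 1.5 kcal/mol lower. Run the trimethylsiloxy member's reaction forwards and the 3-pyridyl member's backwards, on paper: the energy of that exchange is the trimethylsiloxy member's reaction energy less the 3-pyridyl member's. The 3-pyridyl member's reaction energy shifts by -1.8 kcal/mol between electronic energy and free energy; the trimethylsiloxy member's shifts by -1.4 kcal/mol; the difference reads +1.1 kcal/mol in electronic energy and +1.5 kcal/mol in free energy and so changes by 0.4 kcal/mol. From 256 reactions of this class 275 pairs were formed and counted: 0.5 kcal/mol is the median size of a difference's change, 2.0 kcal/mol that of a reaction energy's shift; in eight pairs out of ten the change is 1.0 kcal/mol or less; of 198 pairs with a lower member in electronic energy, that member is still the lower in free energy in 188, the other one in none, and the call is too close in 10; this pair was itself counted. Looking ahead to the next pair of this class, take the difference in free energy to be its value in electronic energy: within 1.0 kcal/mol of that value eight times out of ten; the lower member stays the lower in 188 of 198 pairs that can be ranked; one reaction energy alone shifts by 2.0 kcal/mol in the median, at least double the 0.5 kcal/mol of a difference; the 1.0 kcal/mol reflects how the differences scatter, not how accurate the harmonic treatment is. Carried over unchanged, this pair's difference would be off by 0.4 kcal/mol, within the 1.0 kcal/mol allowed; in electronic energy as in free energy, the lower reaction energy belongs to the 3-pyridyl member.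

How often such an estimate holds was counted on some computed cases of the class; for further cases it may hold less often.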